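`C[C:2]1=[C:7](C)CO[CH:6]=[N:4]1`

Methyl groups sit on C2 and C7 of the ring in `C[C:2]1=[C:7](C)CO[CH:6]=[N:4]1>>C[C:2]1=[N:4][CH:6]2OC[C:7]21C`. What changes in this step is this: a carbon-carbon bond forms, a carbon-nitrogen single bond becomes a double bond, a carbon-carbon double bond becomes a single bond and a carbon-nitrogen double bond becomes a single bond; the class of this step holds steps that start from one molecule, taken from a public data set and computed anew, that share one pattern of such changes with it. Membership goes by the changing bonds and by which of them share an atom, not by what else the molecule bears; the largest member has 10 non-hydrogen atoms. The reactant is a six-membered ring of four carbons, one nitrogen and one oxygen. C6 carries one hydrogen and is bonded to the ring oxygen, and N4 bears nothing beyond its two ring bonds. C7 has the ring methylene group as its neighbour, and that methylene group is bonded to the oxygen. The ring holds two double bonds, one between C2 and C7 and one between C6 and N4, and the single bond C2-N4 links them. On either path round the ring, two atoms lie between C6 and C7: C2 and N4 on one path, the methylene carbon and the oxygen on the other. The new bond C7-C6 forms across the ring. C2-C7 drops to a single bond, C6-N4 drops to a single bond, and C2-N4 rises to a double bond. The product has two four-membered rings that share C6-C7, one holding C2 and N4, the other the oxygen and the methylene carbon. C7 now bears its methyl group, C2, C6 and the methylene carbon, and C6 bears its hydrogen, the oxygen, N4 and C7. On geometries from B3LYP-D3(BJ)/def2-SVP throughout: electronic energies in the gas phase, with barriers from the minimum at the reactant end of the path. This step's barrier is 65.1 kcal/mol at B3LYP/def2-SVP and 65.5 kcal/mol at B3LYP-D3(BJ)/def2-SVP: it moves by +0.4 kcal/mol. That move has a median of -0.3 kcal/mol in its class (289 steps computed alike) and runs from -0.8 kcal/mol to +0.1 kcal/mol in eight of ten: this step lies over the upper end of that span. In the median the class hardly moves, by -0.3 kcal/mol: what matters is the allowance; what carries over to a next step computed alike is the barrier at B3LYP/def2-SVP plus the class's median, with an allowance of 0.5 kcal/mol, as an estimate of the barrier at B3LYP-D3(BJ)/def2-SVP: in the class itself that held for eight of ten or more of the steps. With nothing added this step's barriers at B3LYP/def2-SVP and at B3LYP-D3(BJ)/def2-SVP lie 0.4 kcal/mol apart; the sum with the median, 64.8 kcal/mol, is 0.7 kcal/mol off, outside the allowance; here the barrier at B3LYP/def2-SVP taken as it is lies nearer than the sum. The 289 steps counted include this step.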